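Start with the groups on the reacting atoms, as the drawing gives them: `COC(=O)[CH:9]=[N+:3]=[N-:5].C/[N:1]=[CH:6]/CC(F)F>>COC(=O)[C@@H:9]1[N:3]=[N:5][N:1](C)[C@@H:6]1CC(F)F`. As drawn, from left to right, this step is a 1,3-dipolar cycloaddition of a diazo compound to an imine. On the left stand two separate molecules. The diazo compound has a chain of C9, N3 and N5; C9 carries one hydrogen and a methyl ester group, N3 carries the formal plus charge, and N5, the open end of the chain, carries the formal minus charge. In the imine, N1 carries a methyl group and is doubly bonded to C6, and C6 carries one hydrogen and a difluoroethyl group, a methylene joined to a carbon that holds both fluorines. On the right stands one molecule, a ring of five atoms running C9, N3, N5, N1, C6 and back to C9. Two bonds are new: C9-C6 and N5-N1. No bond is gone outright, though C9-N3 drops to a single bond and C6-N1 drops to a single bond. The formal charges on N3 and N5 are absent from the product, where N1 carries three single bonds, to its methyl group, N5 and C6. C9 and C6 are drawn as stereocentres in the product. The comparison is of electronic energies in the gas phase; one set of geometries, optimised at B3LYP-D3(BJ)/def2-SVP, serves both levels; each reaction energy is taken between the separate, relaxed molecules of the two sides. The reaction energy of this step is -11.8 kcal/mol at B3LYP/def2-SVP, -20.3 kcal/mol at B3LYP-D3(BJ)/def2-SVP: the reaction energy shifts by -8.5 kcal/mol. Among the 68 steps counted for this class, the median shift is -7.8 kcal/mol, with eight of ten between -9.2 kcal/mol and -6.0 kcal/mol; this step, one of those counted, lies inside that span. As to a further step of the class, take 7.8 kcal/mol off its reaction energy at B3LYP/def2-SVP to estimate the one at B3LYP-D3(BJ)/def2-SVP, usually to within 1.8 kcal/mol, that span's farthest reach from its median; that margin is on the change of level alone. Worked on this step, -11.8 kcal/mol less 7.8 kcal/mol makes -19.6 kcal/mol; at B3LYP-D3(BJ)/def2-SVP the calculation gives -20.3 kcal/mol, a gap of 0.7 kcal/mol, inside the margin.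

How often such an estimate holds was counted on some computed cases of the class; for further cases it may hold less often.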